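Both reactions bring the same amide partner, `NC=O`, up to a terminal alkyne, and both close a ring of four atoms. Written out for the methyl member, the step is `C[C:1]#[CH:3].N[CH:4]=[O:6]>>C[C:1]1=[CH:3][C@@H:4](N)[O:6]1`, and for the hydroxy member it is `N[CH:4]=[O:6].O[C:1]#[CH:3]>>N[CH:4]1[O:6][C:1](O)=[CH:3]1`. Two new bonds are needed. C3-C4 forms between the terminal alkyne carbon and the carbonyl carbon, and C1-O6 forms between the internal alkyne carbon and the carbonyl oxygen. In the product the triple bond is drawn as a ring double bond and the carbonyl group as a ring single bond. C4 carries the amino group in both members. The one thing that is changed is the group on C1, methyl in `[CH:3]#[C:1]C` and hydroxy in `[CH:3]#[C:1]O`. That group sits directly on an atom that receives a new bond, and next to C3.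

From the structures alone, the forecaster reasoned that a hydroxy group on C1 would push electron density onto C3 and leave C1 short of it. It reasoned that this polarisation should suit the closure, with C3 reaching for C4 and O6 closing onto C1. The hydroxy oxygen was also expected to steady positive charge building at C1. The forecaster thought that a methyl group would polarise the alkyne in the same direction but weakly, and that its four-centre arrangement would be the costly kind. The forecaster concluded that the hydroxy member would have the clearly lower barrier.

A word on conventions comes before any energy: barriers are counted from the separate reactants, each as the data set optimised it on its own; unless something else is named they are given in electronic energy, in the gas phase, at B3LYP-D3/TZVP. The energies are the RGD1 data set's own, at B3LYP-D3/TZVP; the set assigned each saddle point to its reaction with a trained classifier and reports no path followed from any of them at a DFT level; bond orders and charges are ours, at B3LYP-D3(BJ)/def2-SVP on the data set's geometries. On which member has the advantage: the blind forecast that the hydroxy member would have the lower barrier holds: the barrier in electronic energy at B3LYP-D3/TZVP in the gas phase (above the separate reactants, each as the data set optimised it on its own) for the methyl member, 50.3 kcal/mol, is higher than that for the hydroxy member, 41.5 kcal/mol. The calculation gives the difference directly: the barrier in electronic energy at B3LYP-D3/TZVP in the gas phase (above the separate reactants, each as the data set optimised it on its own) of the hydroxy member lies 8.8 kcal/mol below that of the methyl member. On the size of that gap: the blind forecast of 6.0 kcal/mol for the gap by which the hydroxy member would lie below the other, both barriers taken in electronic energy at B3LYP-D3/TZVP in the gas phase (above the separate reactants, each as the data set optimised it on its own), came out 2.8 kcal/mol too small.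

Now the two saddle points, bond by bond. The changed group stands on C1. The bond to ask about next is the one to O6. For what follows, bond orders are Wiberg bond orders in the IAO basis, at B3LYP-D3(BJ)/def2-SVP on the data set's geometries. In the methyl case C1-O6 has made 69% of its change in bond order at the transition state of the methyl member, and in the hydroxy case O6-C1 has made 64% of its change in bond order at the transition state of the hydroxy member. On its length, C1-O6 at the transition state of the methyl member, 1.55 Å, and O6-C1 at the transition state of the hydroxy member, 1.56 Å, are about the same. Then comes the carbon-carbon bond at the other corner of the ring, where the share of its change in bond order that C3-C4 has made at the transition state of the methyl member, 22%, and the share of its change in bond order that C4-C3 has made at the transition state of the hydroxy member, 19%, are about the same. For the distance, C3-C4 at the transition state of the methyl member, 2.47 Å, and C4-C3 at the transition state of the hydroxy member, 2.50 Å, are about the same. Within each picture the two bonds can be set against one another: at the transition state of the methyl member, C1-O6 is further along than C3-C4, and at the transition state of the hydroxy member, O6-C1 is further along than C4-C3. As for position, the calculation finds that the transition state is central in both members. What remains is the product side, where the reaction energy in electronic energy at B3LYP-D3/TZVP in the gas phase (between the molecules of the two sides, each as the data set optimised it on its own) for the methyl member, -0.3 kcal/mol, is higher than that for the hydroxy member, -13.3 kcal/mol.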